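`C/[N:1]=[CH:8]/[O:5][CH:6]=O>>C[N:1]([CH:8]=[O:5])[CH:6]=O`

`C/[N:1]=[CH:8]/[O:5][C:6](=O)C(F)F>>C[N:1]([CH:8]=[O:5])[C:6](=O)C(F)F`

The pair shown is made of two reactions of a single class: each time, from left to right as drawn, a Mumm rearrangement.

One group separates the two structures: the hydrogen member carries a hydrogen atom on C6, and the difluoromethyl member carries a difluoromethyl group there. On the left-hand side of each reaction stands an open chain: N1, bearing a methyl group, is double-bonded to C8; C8 is singly bonded to O5; O5 is bonded to C6, a carbonyl carbon. On the right-hand side N1 bears the methyl group, C8 and C6; both carbons are carbonyl carbons, and O5 is now the oxygen of C8. In both members the new bond N1-C6 forms and O5-C6 breaks; C8-O5 rises to a double bond and C8-N1 drops to a single bond. The varied group stands on C6 on both sides, directly on an atom whose bonds change: C6 holds O5 on the left-hand side and N1 on the right-hand side.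

Lower means further towards the negative; at 1.0 kcal/mol or less apart, two reaction energies are too close to call; both reaction energies are defined alike: the difference between the reactant and the product, each at its lowest located minimum, with the left-hand side subtracted; what is compared throughout is the electronic reaction energy at B3LYP-D3(BJ)/def2-SVP; in the solvent model no structure is relaxed again: reactants and products stand as optimised in the gas phase.

In the gas phase the reaction energy of the hydrogen member is -23.0 kcal/mol and that of the difluoromethyl member -22.7 kcal/mol; with a difference of 0.3 kcal/mol no lower member is named.

The hydrogen member's reaction energy in a conductor-like polarizable continuum model of acetonitrile amounts to -24.8 kcal/mol, the difluoromethyl member's to -23.5 kcal/mol, so that the hydrogen member lies 1.3 kcal/mol lower.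

The difference, the difluoromethyl member's reaction energy less the hydrogen member's, is what a formal exchange would cost or give: the difluoromethyl member's reaction forwards together with the hydrogen member's backwards.

Between the gas phase and the conductor-like model of acetonitrile the shifts in reaction energy are -1.8 kcal/mol for the hydrogen member, -0.8 kcal/mol for the difluoromethyl member; the difference reads +0.3 kcal/mol in the gas phase and +1.3 kcal/mol in the conductor-like model of acetonitrile and so changes by 1.0 kcal/mol.

From 109 reactions of this class 136 pairs were formed and counted: 0.7 kcal/mol is the median size of a difference's change, 0.9 kcal/mol that of a reaction energy's shift; in eight pairs out of ten the change is 1.2 kcal/mol or less; a lower member can be named in the gas phase in 96 pairs: in the conductor-like model of acetonitrile the same member is lower in 92, the other in none, and the call is too close in 4; this pair is one of the pairs counted for the class.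

If a further pair from the class is to be judged, no correction is applied: the difference in the gas phase is taken over in the conductor-like model of acetonitrile, and eight times out of ten that misses by 1.2 kcal/mol or less; the lower member stays the lower in 92 of 96 pairs that can be ranked; a difference changes by 0.7 kcal/mol in the median, a reaction energy on its own shifts by 0.9 kcal/mol: more, though not twice as much; whether the continuum model is right in itself, these counts do not say.

Carried over unchanged, this pair's difference would be off by 1.0 kcal/mol, within the 1.2 kcal/mol allowed; and a ranking is possible in the conductor-like model of acetonitrile (the hydrogen member lower) but not in the gas phase.

How often such an estimate holds was counted on some computed cases of the class; for further cases it may hold less often.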